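`COC[Se:8]C.C[C:3](=[O:9])[O:2][OH:7]`

Se8 carries a methyl group and a methoxymethyl group, whose ether oxygen stands one carbon away from it. In the peracid, C3 bears a methyl group, a double bond to O9 and a single bond to O2; O2 is bonded to O7, and O7 carries H7. The reaction as drawn is `COC[Se:8]C.C[C:3](=[O:9])[O:2][OH:7]>>COC[Se@@:8](C)=[O:7].C[C:3]([OH:9])=[O:2]`.

The step drawn here, read from left to right, is an oxidation of a selenide to the selenoxide by a peracid.

Two bonds form, Se8-O7 and H7-O9, and two break, O7-H7 and O7-O2. On paper, C3-O9 drops to a single bond and O2-C3 rises to a double bond.

From these structures the forecaster reasoned that selenium would be a strong nucleophile toward O7. It reasoned that the acetyl group would weaken O7-O2 and make O7 electrophilic. The forecaster judged that these two features should keep the barrier down. The forecaster expected the making of Se8-O7 and the breaking of O7-O2 to drive the motion. It pictured H7 still sitting mostly on O7 at the transition state. It expected H7 to reach O9 only afterward. The transition state should then come at a central position. The forecaster concluded that one transition state would link the two ends in one continuous stage.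

For the energies, barriers are counted from the complex of the two partners; unless something else is named they are given in electronic energy, in the gas phase, at B3LYP-D3(BJ)/def2-SVP. For the bonds, bond orders are Wiberg bond orders in the IAO basis and charges are IAO charges.

The atoms to watch are Se8, O7 and H7. 2% into the stretch of the path in which the bonds change, the electronic energy at B3LYP-D3(BJ)/def2-SVP in the gas phase stands at 6.0 kcal/mol above the complex of the two partners; Se8-O7 is 2.61 Å long (bond order 0.10), H7-O9 is 1.81 Å long (0.09), O7-H7 is 0.99 Å long (0.75), O7-O2 is 1.48 Å long (0.88).

Where along this stretch does the transition state lie? The transition state lies at 38% of the stretch of the path in which the bonds change. The blind forecast that the transition state would be central does not hold: judged by how far the bond changes have come at the transition state, 25% on average (under 40% early, over 60% late), the transition state is early; the per cent of the stretch says where it lies on the way, which is another measure.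

How high is the climb? One answer is a 19.1 kcal/mol barrier in electronic energy above the complex of the two partners at ωB97M-V/def2-TZVP//B3LYP-D3(BJ)/def2-SVP in the gas phase. The path's own energies give a 10.4 kcal/mol barrier in electronic energy above the complex of the two partners at B3LYP-D3(BJ)/def2-SVP in the gas phase. The blind forecast of 13.0 kcal/mol for the barrier in electronic energy above the complex of the two partners at B3LYP-D3(BJ)/def2-SVP in the gas phase lies 2.6 kcal/mol over the calculated value.

And do the bonds change together or one after the other? The blind forecast that O7-O2 would change before H7-O9 along the path holds: along the path O7-O2 changes before H7-O9. Along the path H7-O9 lags behind Se8-O7, and along the path H7-O9 and O7-H7 change together. On the shape of the path, the blind forecast that the path would run in one stage holds: the path runs in one stage.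

Now look again at O7-O2 and Se8-O7. 50% into the stretch of the path in which the bonds change, the electronic energy at B3LYP-D3(BJ)/def2-SVP in the gas phase stands at 9.8 kcal/mol above the complex of the two partners; Se8-O7 is 2.15 Å long (bond order 0.55), H7-O9 is 1.67 Å long (0.15), O7-H7 is 1.01 Å long (0.71), O7-O2 is 1.92 Å long (0.41).

At 50% of that stretch the path is not yet at its end: the energy there lies 47.3 kcal/mol above the minimum at the product end of the path. The step comes out with a reaction energy of -37.5 kcal/mol in electronic energy between the minima at the two ends of the path at B3LYP-D3(BJ)/def2-SVP in the gas phase.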